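`C/[C:6]([N:5]=[N+:4]=[N-:8])=[N:3]\c1ccc(-c2ccncc2)cc1`

The bonds at stake are N3-N8, C6-N5, N3-C6 and N4-N5, in the step `C/[C:6]([N:5]=[N+:4]=[N-:8])=[N:3]\c1ccc(-c2ccncc2)cc1>>C[c:6]1[n:5][n:4][n:8][n:3]1-c1ccc(-c2ccncc2)cc1`. One bond has to be made, N3-N8, and it joins the terminal nitrogen of the azide chain to the nitrogen that carries the aryl group. C6-N5 rises to a double bond. N3-C6 drops to a single bond, and so does N4-N5. No bond breaks outright.

The product is a five-membered ring of one carbon and four nitrogens. The aryl group on N3 and the methyl group on C6 are drawn alike on both sides.

As drawn, from left to right, this step is an azide-tetrazole ring closure.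

The saddle point and the minima on both sides of it were optimised at B3LYP-D3(BJ)/def2-SVP in gas phase. Every other level here is a single point on those geometries. What does each single point do to the barrier, how high is the barrier at each level, and what becomes of the reaction energy? For all the energies below, the level is B3LYP-D3(BJ)/def2-SVP in the gas phase and the energies are given in electronic energy, unless something else is named; a barrier is counted from the minimum at the reactant end of the path.

Take the shifts one level at a time, starting with the level that carries its own functional name and a basis set of its own. Set against B3LYP-D3(BJ)/def2-SVP, M06-2X/6-31G(d)//B3LYP-D3(BJ)/def2-SVP raises the barrier, counted from the minimum at the reactant end of the path, by 1.3 kcal/mol, both in electronic energy in the gas phase.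

Two levels remain, and they carry one functional name on two basis sets. Set against B3LYP-D3(BJ)/def2-SVP, ωB97X-D/def2-SVP//B3LYP-D3(BJ)/def2-SVP raises the barrier, counted from the minimum at the reactant end of the path, by 1.6 kcal/mol, both in electronic energy in the gas phase. The remaining basis set comes next, on the same geometries: set against B3LYP-D3(BJ)/def2-SVP, ωB97X-D/def2-TZVP//B3LYP-D3(BJ)/def2-SVP raises the barrier, counted from the minimum at the reactant end of the path, by 2.0 kcal/mol, both in electronic energy in the gas phase.

How high, then, does the saddle point stand over the open-chain minimum at each of these levels? For this one saddle point, with the saddle point and the minima on both sides kept as optimised at B3LYP-D3(BJ)/def2-SVP, the barrier in electronic energy above the minimum at the reactant end of the path in the gas phase comes to 14.4 kcal/mol at B3LYP-D3(BJ)/def2-SVP, 15.7 kcal/mol at M06-2X/6-31G(d), 15.9 kcal/mol at ωB97X-D/def2-SVP and 16.4 kcal/mol at ωB97X-D/def2-TZVP.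

That leaves the two ends of the path, the open chain with its azide and the closed ring, and what separates them at each level, taken in the same order. At the level of the optimisation, the ring closure comes out with a reaction energy of -11.1 kcal/mol in electronic energy between the minima at the two ends of the path at B3LYP-D3(BJ)/def2-SVP in the gas phase. The single point that stood first among the shifts gives a reaction energy of -18.5 kcal/mol in electronic energy between the minima at the two ends of the path at M06-2X/6-31G(d)//B3LYP-D3(BJ)/def2-SVP in the gas phase. The next in line gives a reaction energy of -16.3 kcal/mol in electronic energy between the minima at the two ends of the path at ωB97X-D/def2-SVP//B3LYP-D3(BJ)/def2-SVP in the gas phase. The series closes with a reaction energy of -15.5 kcal/mol in electronic energy between the minima at the two ends of the path at ωB97X-D/def2-TZVP//B3LYP-D3(BJ)/def2-SVP in the gas phase.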